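A: The rings first: `c1(ccccc1)[C@@H](Nc1ncc2on[c:6]([C@@H:8]3[C@H:1]([CH2:5][CH2:3][CH2:2][CH2:7]3)[CH3:4])c2c1)C`. A pyridine is fused to an isoxazole, and a cyclohexane hangs from the isoxazole carbon C6 through the single bond C6-C8. The pyridine also carries an amino nitrogen, which leads to a carbon bearing a methyl group and a phenyl ring.

B: Which of these rings moves?

A: The motion is a cyclohexane ring leaving its chair. Its atoms run C1-C5-C3-C2-C7-C8, and C8 bonds back to C1. C1 carries the methyl carbon C4, and its neighbour C8 carries the isoxazole at C6. The other four ring carbons are bare methylene groups.

B: Where do the numbers come from?

A: OrbMol v2 (a neural network potential) gave energies and coordinates.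

B: The drawing fixes the configuration at C1 and C8. Which way do C4 and C6 point in the chair?

A: The chair is the one in which C4 on C1 is axial and C6 on C8 is axial. The path starts from this chair, which need not be the lower one.

B: And what does the ring become along the path?

A: The two minima are a chair and a boat-like form. The ring's puckering amplitude goes from 0.56 Å in the chair to 0.55 Å at the saddle point and to 0.76 Å in the boat-like form.

B: What was that source taught to copy?

A: The potential aims to copy ωB97M-V with def2-TZVPD.

B: How much does it cost to leave the chair?

A: Values are gas-phase electronic energy, measured from the starting minimum, if nothing else is said. The ring climbs a barrier of 11.8 kcal/mol in electronic energy. The path began from a single starting conformer.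

B: Where does the path end?

A: The end lies 5.7 kcal/mol above the start in electronic energy. The boat-like form returns to the chair over a barrier of 6.1 kcal/mol in electronic energy for the way back.

B: And in free energy?

A: The climb out of the chair carries a free energy barrier of 11.6 kcal/mol at 298 K (Grimme's treatment of low modes). The free energy of the step at 298 K comes to 5.1 kcal/mol.

B: What lies outside this one path?

A: Other ways out of this chair, and the other chair, were not computed.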